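Which bonds change between the two molecules of this step, and what stands at its reacting atoms? On the reactant side stands `CCC/[C:6](=[N:8]\C)[O:1][c:5]1ccccc1`, in which C6 carries a propyl chain, a double bond to N8 and a single bond to O1, N8 carries a methyl group, and O1 links C6 to C5, a carbon of a phenyl group. The molecule is a phenyl imidate, and its phenyl ring has six carbons, with a hydrogen on each of five. On the product side stands `CCC[C:6]([N:8](C)[c:5]1ccccc1)=[O:1]`, an amide in which N8 carries the methyl group, the phenyl group and the carbonyl carbon C6. The step drawn here, read from left to right, is a Chapman rearrangement. The new bond on the product side is C5-N8, and the bond that is gone is C5-O1. C5, the ring carbon without a hydrogen, passes from O1 to N8. O1-C6 rises to a double bond, and C6-N8 drops to a single bond. O1 has two neighbours in the reactant, C5 and C6, and one in the product, C6. N8 has two carbon neighbours in the reactant and three in the product. The methylene end of the propyl chain stands next to C6.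

Electronic energies in the gas phase are used throughout; reaction energies are differences between the reactant and the product, each at its lowest located minimum; one set of geometries, optimised at B3LYP-D3(BJ)/def2-SVP, serves both levels. The reaction energy of this step is -20.7 kcal/mol at B3LYP/def2-SVP, -21.9 kcal/mol at B3LYP-D3(BJ)/def2-SVP: the reaction energy shifts by -1.2 kcal/mol. Over 151 counted steps of this class, shifts run from -3.4 kcal/mol to -1.7 kcal/mol in eight cases of ten, with a median of -2.4 kcal/mol; this step, one of those counted, lies over that span. On a further step of the class, take 2.4 kcal/mol off the value at B3LYP/def2-SVP, and the result estimates that step's reaction energy at B3LYP-D3(BJ)/def2-SVP, allowing 1.0 kcal/mol, that span's farthest reach from its median; the margin tells how well the one level can stand in for the other in this class, not how accurate either is. For this step the rule yields -20.7 kcal/mol less 2.4 kcal/mol, that is -23.1 kcal/mol; the calculation at B3LYP-D3(BJ)/def2-SVP has -21.9 kcal/mol; the difference, 1.2 kcal/mol, is outside the margin.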